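Let us put the step on the board and read it slowly: `[CH2:9]=[NH+:5][CH2-:4].CCO[C:8]1=[CH:6]CCC1>>CCO[C@@:8]12CCC[C@@H:6]1[CH2:4][NH:5][CH2:9]2`. The forecaster pictured the two new bonds closing in one kinetic step but to unequal extents. The step drawn here, read from left to right, is a 1,3-dipolar cycloaddition of an azomethine ylide to an alkene. The ring that holds the reacting double bond sits under the dipole's middle atom, and the group on that ring's reacting carbon points away from that atom. Partner A is `[CH2:9]=[NH+:5][CH2-:4]`, which bears C4, N5 and C9, and partner B is `CCO[C:8]1=[CH:6]CCC1`, which bears C6 and C8.

Let us read the drawing before we go on. Two bonds form, C4-C6 and C9-C8. C8 carries the ethoxy group, and the double bond between C8 and C6 drops to a single bond, as does the one between C9 and N5. Partner B holds a five-membered carbon ring, and the product holds a second five-membered ring with a nitrogen in it.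

The forecaster reasoned that the ethoxy group on C8 pushes electron density onto C6. It judged the dipole electron-rich at both ends, and it assumed that the dipole donates into the empty orbital of the alkene. It mistakenly reasoned that this orbital is largest at C6, though in an enol ether it is largest at the oxygen-bearing carbon, here C8. Approach to C8 should cost more because of the ethoxy group and the ring. So, on the forecaster's reasoning, C4-C6 should be the more advanced bond, and C9-C8 should stay clearly longer. The forecaster reasoned that two electron-rich partners mismatch somewhat, and it judged the barrier from that mismatch together with the high reactivity of such a dipole. It argued that forming two strong sigma bonds should release a great deal of energy, and that this should pull the saddle point toward the reactant side. The forecaster concluded that the transition state should be early, with long forming bonds.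

Now we turn to the calculation, and we begin with geometry. The saddle point has a single imaginary frequency of 428i cm-1, and the path has a single stage. We look at the carbon with the ethoxy group next. At C8 the optimised structure has C9-C8 at 2.40 Å at the transition state. The forecast of 2.60 Å for C9-C8 is 0.20 Å longer than the calculated value. As for C6, the structure has C4-C6 at 2.40 Å, and the forecast of 2.20 Å for C4-C6 is 0.20 Å shorter than the calculated value. For comparison we write the finished bonds beside them on the board: C9-C8 at 1.55 Å at the product end of the path and C4-C6 at 1.54 Å.

How far have these bonds travelled by the saddle point? The charges are IAO charges and the bond orders are of Wiberg's kind, in the IAO basis, at B3LYP-D3(BJ)/def2-SVP. With that settled, the saddle point carries a C9-C8 bond order of 0.28 at the transition state and a C4-C6 bond order of 0.29. On average the two forming bonds stand at 29% of their change in bond order, and the calculation adds a synchronicity of 0.99 at the transition state. In the imaginary mode, C9-C8 makes up 51% of the stretching of the two forming bonds in the imaginary mode, and C4-C6 makes up 49% of the stretching of the two forming bonds in the imaginary mode. The old bonds have moved too: the drawn double bond stands at a C8-C6 bond order of 1.51 at the transition state, and the dipole keeps a C9-N5 bond order of 1.31 and an N5-C4 bond order of 1.32. The blind forecast that the transition state would be early holds: the saddle point is early.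

That leaves the energies, the last thing on our board. Unless the sentence names something else, read every energy as electronic energy at PBE0-D3(BJ)/def2-TZVP on geometries from B3LYP-D3(BJ)/def2-SVP in the gas phase and every barrier as measured from the complex of the two partners. Over the whole step the calculation gives a reaction energy of -62.6 kcal/mol between the minima at the two ends of the path, in electronic energy at PBE0-D3(BJ)/def2-TZVP//B3LYP-D3(BJ)/def2-SVP in the gas phase. Next comes the price of bending each partner: the electronic distortion energy of partner A at B3LYP-D3(BJ)/def2-SVP in the gas phase, 8.9 kcal/mol, is smaller than that of partner B, 11.0 kcal/mol. Against that stands an electronic interaction energy of -12.9 kcal/mol between the two distorted partners at the transition state at B3LYP-D3(BJ)/def2-SVP in the gas phase.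

Finally we ask how high the pass stands. The barrier in electronic energy above the complex of the two partners in the gas phase, always with the saddle point and the minima on both sides as optimised at B3LYP-D3(BJ)/def2-SVP, comes to 11.8 kcal/mol at B3LYP-D3(BJ)/def2-SVP, 12.5 kcal/mol at M06-2X/6-311+G(d,p), 14.1 kcal/mol at ωB97X-D/6-311+G(d,p), 15.4 kcal/mol at ωB97X-D/def2-TZVP and 11.7 kcal/mol at PBE0-D3(BJ)/def2-TZVP. The blind forecast of 14.0 kcal/mol for the barrier in electronic energy above the complex of the two partners at PBE0-D3(BJ)/def2-TZVP//B3LYP-D3(BJ)/def2-SVP in the gas phase lies 2.3 kcal/mol over the calculated value.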